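What a forecaster could see of this step was the drawing, the bonds that change, the level and the medium; what it could not see was any number of the calculation. The step as drawn is `C=C/C=C/[c:1]1o[cH:3][cH:9][cH:4]1.FC[CH:6]=[O:8]>>C=C/C=C/[C@@:1]12O[C@@H:3]([CH:9]=[CH:4]1)[C@@H:6](CF)[O:8]2`. As drawn, from left to right, this step is a hetero-Diels-Alder reaction of a diene with a heterodienophile. Partner A is `C=C/C=C/[c:1]1[cH:4][cH:9][cH:3]o1`, which bears C1, C3, C4 and C9, and partner B is `[O:8]=[CH:6]CF`, which bears C6 and O8.

In partner A the five-membered ring holds one oxygen, flanked by C1 and C3, and C1 carries the dienyl chain. In partner B, C6 is the carbonyl carbon, double-bonded to O8, and it carries the fluoromethyl group. Two bonds form, C3-C6 and C1-O8. In the drawn product C1 and C3 stay joined through the ring oxygen, C9-C4 rises to a double bond, C4-C1 and C3-C9 each drop to a single bond, and C6-O8 drops to a single bond.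

The forecaster reasoned that the ring of partner A would be a reluctant diene and that an aldehyde carbonyl would be a weak partner. The forecaster argued that the fluoromethyl group on C6 would draw electron density from the carbonyl and make C6 more electrophilic, which should lower the barrier somewhat. The dienyl chain on C1 should extend conjugation and stabilize the partial positive charge expected at C1. The two substituents should thus temper the barrier. For the lengths, electron flow should run from the ring toward the carbonyl carbon, so that C3-C6 would advance further and be the shorter bond. The forecaster reasoned that C1-O8 would lag because C1 would be the more substituted end and O8 would close only once charge had built on C1. With one bond substantially formed and the other still long, the transition state should be central.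

For the computed path, energies are given in electronic energy with zero-point energy at ωB97M-V/def2-TZVP//B3LYP-D3(BJ)/def2-SVP in the gas phase and a barrier is counted from the separated molecules, unless something else is named. The saddle point between the two sides has a single imaginary frequency of 348i cm-1, and the path has a single stage. Of the two orbital pairings across the partners, the gap from the HOMO of partner A to the LUMO of partner B at B3LYP-D3(BJ)/def2-SVP, 4.2 eV, is smaller than the gap from the HOMO of partner B to the LUMO of partner A at B3LYP-D3(BJ)/def2-SVP, 6.0 eV. The climb to that saddle point can be taken apart by partner: the 33.4 kcal/mol of electronic energy to distort partner A, the 25.7 kcal/mol of electronic energy to distort partner B and the electronic interaction energy of -39.0 kcal/mol between them add up to the barrier of 20.1 kcal/mol in electronic energy above the separated molecules at B3LYP-D3(BJ)/def2-SVP in the gas phase.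

How high does the climb come out across methods? Level after level on the same structures (the saddle point and the minima on both sides, from B3LYP-D3(BJ)/def2-SVP), the barrier in electronic energy with zero-point energy above the separated molecules in the gas phase reads 22.3 kcal/mol at B3LYP-D3(BJ)/def2-SVP, 25.9 kcal/mol at B3LYP-D3(BJ)/def2-TZVP, 23.5 kcal/mol at M06-2X/6-311+G(d,p), 21.3 kcal/mol at M06-2X/6-31G(d) and 22.7 kcal/mol at ωB97M-V/def2-TZVP. The blind forecast of 27.0 kcal/mol for the barrier in electronic energy with zero-point energy above the separated molecules at ωB97M-V/def2-TZVP//B3LYP-D3(BJ)/def2-SVP in the gas phase lies 4.3 kcal/mol over the calculated value.

The geometry of the saddle point comes next. The optimised structure has C3-C6 measuring 1.74 Å at the transition state. The forecast of 2.05 Å for C3-C6 is 0.31 Å longer than the calculated value. For the carbon-oxygen bond, the structure has C1-O8 measuring 2.04 Å. On this distance, the forecast of 2.35 Å for C1-O8 is 0.31 Å longer than the calculated value. The finished bonds show C3-C6 measuring 1.57 Å at the product end of the path and C1-O8 measuring 1.47 Å. Within the motion across the barrier, C3-C6 makes up 41% of the stretching of the two forming bonds in the imaginary mode, and C1-O8 makes up 59% of the stretching of the two forming bonds in the imaginary mode.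

How far have the bonds come at the saddle point? By bond order is meant the Wiberg bond order in the IAO basis, at B3LYP-D3(BJ)/def2-SVP. The two new bonds carry a bond order of 0.70 for C3-C6 at the transition state and a bond order of 0.34 for C1-O8. Around the ring the calculation has a bond order of 1.68 for C9-C4, a bond order of 1.13 for C3-C9 and a bond order of 1.16 for C4-C1. The carbonyl shows a bond order of 1.26 for C6-O8. Measured along the way from one end of the path to the other, C3-C6 has covered 75% of the way to its product bond order, and C1-O8 has covered 40% of the way to its product bond order. The two forming bonds have made 57% of their change in bond order on average. The blind forecast that the transition state would be central holds: the transition state is central.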